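The forecaster had the drawn structures, the bonds that change, the level and the medium, and it had no number from the calculation. The reaction as drawn is `CC(C)(C)O[C:8]1=[CH:9][CH2:2][N:4]=[N:5][C@H:1]1C>>CC(C)(C)O/[C:8](=[CH:1]\C)[CH:9]=[CH2:2].[N:5]#[N:4]`. As drawn, from left to right, this step is a retro-Diels-Alder loss of dinitrogen from a 3,6-dihydropyridazine to a diene.

What can be read off the drawing? The ring has six atoms: C1, C8, C9, C2, N4 and N5. C8 carries the tert-butoxy group and C1 a methyl group, while C2 is a methylene. The ring's two double bonds are C8-C9 and N4-N5. C1-N5 and C2-N4 break, and N4 and N5 leave as dinitrogen. C1-C8 and C9-C2 each rise to a double bond, N4-N5 rises to a triple bond, and C8-C9 drops to a single bond. What cannot be read off is how high the barrier stands, how long the two breaking bonds are at the transition state, and where on the path that transition state lies.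

The forecaster reasoned that the loss of dinitrogen would release a great deal of energy. It concluded that the transition state should be early. A low barrier should come with that early transition state. The forecaster reasoned that the methyl group would stabilise the changing carbon C1 better than the bare methylene C2. It also expected help at C1 from the alkoxy group on C8. C1-N5 was expected to be the longer bond at the transition state. C2-N4 should still be clearly stretched.

Is there a saddle point to speak of at all? The optimised transition state has a single imaginary frequency of 524i cm-1. The path runs in one stage. What moves in that mode? C1-N5 makes up 46% of the stretching of the two breaking bonds in the imaginary mode, and C2-N4 makes up 54% of the stretching of the two breaking bonds in the imaginary mode.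

An energy means nothing until its terms are stated. The level is ωB97X-D/def2-TZVP//B3LYP-D3(BJ)/def2-SVP in the gas phase and the energies are given in electronic energy, unless something else is named; a barrier is counted from the reactant at its lowest located minimum. How far apart do the two ends of the step lie? The calculation gives a reaction energy of -34.1 kcal/mol in electronic energy between the separate, relaxed molecules of the two sides at ωB97X-D/def2-TZVP//B3LYP-D3(BJ)/def2-SVP in the gas phase. And what stands between them? The transition state lies at a barrier in electronic energy above the reactant at its lowest located minimum at ωB97X-D/def2-TZVP//B3LYP-D3(BJ)/def2-SVP in the gas phase that comes to 13.8 kcal/mol. The blind forecast of 23.0 kcal/mol for the barrier in electronic energy above the reactant at its lowest located minimum at ωB97X-D/def2-TZVP//B3LYP-D3(BJ)/def2-SVP in the gas phase lies 9.2 kcal/mol over the calculated value.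

How long are the breaking bonds at that point? The path starts with C1-N5 measuring 1.52 Å at the reactant end of the path and arrives at C1-N5 measuring 1.87 Å at the transition state. The forecast of 2.18 Å for C1-N5 is 0.31 Å longer than the calculated value. On the other side of the ring, the path starts with C2-N4 measuring 1.50 Å at the reactant end of the path and arrives at C2-N4 measuring 1.80 Å at the transition state. The forecast of 2.02 Å for C2-N4 is 0.22 Å longer than the calculated value. Side by side, C1-N5 at the transition state, 1.87 Å, is longer than C2-N4, 1.80 Å.

Lengths alone leave open how much of each bond remains, and that needs a measure of its own. By bond order is meant the Wiberg bond order in the IAO basis, by charge the IAO charge, at B3LYP-D3(BJ)/def2-SVP. The saddle point holds C1-N5 with a bond order of 0.56 at the transition state and C2-N4 with a bond order of 0.61. The carbon chain shows C1-C8 with a bond order of 1.21, C9-C2 with a bond order of 1.27 and C8-C9 with a bond order of 1.50. The departing nitrogen pair has N4-N5 with a bond order of 2.34. How far along is each breaking bond, then? C1-N5 has covered 40% of the way to its product bond order, and C2-N4 has covered 36% of the way to its product bond order. At the transition state, C1-N5 and C2-N4 are about equally far along. On average the two breaking bonds stand at 38% of their change in bond order at the transition state. The blind forecast that the transition state would be early holds: the transition state is early.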